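Every bond survives this step, and the start and the end are drawn alike, with the same atoms, the same links and the same stereocentres. The molecule: `C1[C@H]([C@@H]([C@@H](O)[C@H]([S:8][C@H:7]2[C@H:4]([O:1][C@H:11]([O:6]C(C)C)[C@H:9]([CH2:3]2)[OH:2])[CH2:5]O)O1)O)O` The origin of both energies and geometries is OrbMol v2, which is a neural network potential. The moving part is the ring C11-C9-C3-C7-C4-O1, which carries an isopropoxy group on C11, a hydroxyl on C9, a sugar joined through S8 on C7 and a hydroxymethyl on C4, while C3 is a bare methylene. What happens here is a tetrahydropyran ring moving out of its chair. O6 on C11 is equatorial, O2 on C9 is equatorial, S8 on C7 is equatorial and C5 on C4 is axial in the starting chair.

The forecaster saw a chair that was not ideal, with comfortable equatorial groups but with C5 axial, across the ring from the axial hydrogens on C11 and C3. The forecaster also noted that equatorial O6 gained none of the electronic stabilisation an axial oxygen at that carbon enjoys, and judged that leaving this chair should cost less than for a fully equatorial pyranose. The forecaster reasoned that the bare C3 removed some eclipsing in the flattened transition region, mistakenly supposing that only hydrogens pass each other there, when eclipsing on either side of C3 also takes a hydrogen past O2 or S8. The forecaster took the partial eclipsing at C4-C7, as the sulfur substituent and the hydroxymethyl swing past each other, to set most of the barrier, and placed it somewhat below the usual cost for such a ring. In the twist-boat, the forecaster thought, C5 could move to a pseudo-equatorial position and release its axial strain while O6 turned more axial-like. The forecaster also pictured the hydroxyl on C9 keeping its weak contact with O6 and the hydroxymethyl finding a new hydrogen bond to O1 or the sulfur. These gains, the forecaster concluded, should offset much of the twist penalty and leave the product only moderately above the start.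

From the chair the ring moves to a twist-boat. The ring's puckering amplitude goes from 0.56 Å in the chair to 0.54 Å in the transition structure and to 0.77 Å in the twist-boat. The group joined through C9-O2 turns as well. Values are gas-phase electronic energy, counted from the first minimum, where nothing else is named. The path climbs over a barrier of 8.7 kcal/mol in electronic energy. The path started from a single initial conformer. The guess of 7.5 kcal/mol for the barrier in electronic energy turned out 1.2 kcal/mol too low. Alongside it stands 7.9 kcal/mol as the free energy of activation at 298 K (low modes treated after Grimme). The potential was fitted to ωB97M-V with def2-TZVPD. The step ends 1.1 kcal/mol above its start in electronic energy. The guess for end minus start in electronic energy, 3.0 kcal/mol, ended up 1.9 kcal/mol too high. In free energy at 298 K, end minus start is 0.8 kcal/mol. The same summit also defines a barrier of 7.6 kcal/mol in electronic energy for the way back. The step ends short of the other chair, which was left out. Whether this chair is the lower of the two was not computed.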